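How close can one get to the barrier and the transition state of this step from the drawn structures alone?

Let us take it slowly, beginning with what the forecaster had in front of it. It could see the structures, the bonds that change, the level, the medium and what was being asked. It could see no number of the calculation. The step it looked at is this: `[CH:2]#[N+:3][CH2-:1].Fc1ccc([C:7]#[CH:8])cc1>>Fc1ccc([C:7]2=[CH:8][CH:2]=[N:3][CH2:1]2)cc1`. As drawn, from left to right, this step is a 1,3-dipolar cycloaddition of a nitrile ylide to an alkyne. Partner A is `[CH:2]#[N+:3][CH2-:1]`, which bears C1, C2 and N3, and partner B is `[CH:8]#[C:7]c1ccc(F)cc1`, which bears C7 and C8.

Read the drawing with me. In partner A, N3 bears a formal plus charge and C1 a formal minus charge, and C1 is a methylene end. In partner B, C7 carries the fluorophenyl group and C8 carries a hydrogen, and these two atoms are joined by a triple bond. In the product, C7 and C8 share a double bond, and the C2-N3 triple bond has also become a double bond. Two bonds form, C2-C8 and C1-C7. The drawn product holds a five-membered ring.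

From these drawings the forecaster reasoned toward the two lengths, the position of the saddle point and the barrier. It expected the two new bonds to be unequal at the saddle point. The forecaster reasoned that C2-C8 should be the shorter because it would join the electrophilic end of the dipole to the exposed terminal carbon of the alkyne, though it was probably mistaken about C2, which in such a nitrile ylide is usually taken as the nucleophilic end. The forecaster expected C1-C7 to lag because it would involve the substituted carbon C7. The forecaster reasoned that a strongly exothermic step should reach its saddle point early. Both forming bonds should then still be long, and the alkyne should be only slightly bent. The forecaster reasoned that joining two molecules would cost translational and rotational entropy. It argued that this cost should lift the free-energy barrier well above the electronic one. It assumed that the electronic part should stay moderate because the dipole would be high in energy and easily bent. It concluded that these two contributions combined would fix its estimate of the barrier.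

Now to the calculation, one item at a time. It locates a saddle point with a single imaginary frequency of 412i cm-1, and the path runs in one stage.

Take C2-C8: the optimised structure has a C2-C8 distance of 2.33 Å at the transition state. The forecast of 2.20 Å for C2-C8 is 0.13 Å shorter than the calculated value and counts as a hit. For C1-C7 the same structure shows a C1-C7 distance of 2.55 Å. The forecast of 2.45 Å for C1-C7 is 0.10 Å shorter than the calculated value and counts as a hit. The finished ring has a C2-C8 distance of 1.46 Å at the product end of the path and a C1-C7 distance of 1.51 Å.

A word on measures: by bond order is meant the Wiberg bond order in the IAO basis, by charge the IAO charge, at B3LYP-D3(BJ)/def2-SVP. How far have the bonds come at the saddle point? The two new bonds show a C2-C8 bond order of 0.26 at the transition state and a C1-C7 bond order of 0.18. Within the partners, the structure has a C8-C7 bond order of 2.58 and an N3-C1 bond order of 1.50. C2-C8 has made 22% of its change in bond order, and C1-C7 has made 18% of its change in bond order. The two forming bonds have made 20% of their change in bond order on average. The blind forecast that the transition state would be early holds: the saddle point is early.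

For the motion across the saddle point, C2-C8 makes up 61% of the stretching of the two forming bonds in the imaginary mode, and C1-C7 makes up 39% of the stretching of the two forming bonds in the imaginary mode. Charge passes between the partners as well: partner A has given up 0.13 e of charge at the transition state, and partner B has taken up 0.13 e of charge at the transition state. On the frontier orbitals, the gap from the HOMO of partner B to the LUMO of partner A at B3LYP-D3(BJ)/def2-SVP, 6.1 eV, is larger than the gap from the HOMO of partner A to the LUMO of partner B at B3LYP-D3(BJ)/def2-SVP, 4.7 eV.

That leaves the energies. Unless something else is named, barriers are counted from the separated molecules and given in free energy (harmonic, 1 atm), in the gas phase, at ωB97M-V/def2-TZVP//B3LYP-D3(BJ)/def2-SVP. The whole step, from reactants to product, comes to a reaction energy of -77.1 kcal/mol at ωB97M-V/def2-TZVP//B3LYP-D3(BJ)/def2-SVP in the gas phase, in free energy (harmonic, 1 atm), between the separate, relaxed molecules of the two sides. Taking the saddle point apart into distortion and interaction, the 9.9 kcal/mol of electronic energy to distort partner A, the 6.3 kcal/mol of electronic energy to distort partner B and the electronic interaction energy of -9.8 kcal/mol between them add up to the barrier of 6.4 kcal/mol in electronic energy above the separated molecules at B3LYP-D3(BJ)/def2-SVP in the gas phase. Counted as free energy, the climb comes out as a barrier of 20.5 kcal/mol at ωB97M-V/def2-TZVP//B3LYP-D3(BJ)/def2-SVP in the gas phase, in free energy (harmonic, 1 atm), above the separated molecules. The blind forecast of 19.0 kcal/mol for the barrier in free energy (harmonic, 1 atm) above the separated molecules at ωB97M-V/def2-TZVP//B3LYP-D3(BJ)/def2-SVP in the gas phase lies 1.5 kcal/mol under the calculated value and counts as a hit.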